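`CCC/[C:6](C)=[S+:4]/[O-:8].FC(F)(F)[C:5]#[CH:7]`

What changes in this ring closure when the trifluoromethyl group on the alkyne is swapped for a methoxy group?

Let us begin with what stays the same. Both reactions start from `CCC/[C:6](C)=[S+:4]/[O-:8]`, where C6 is double-bonded to S4 and S4 carries O8, and in both the partner brings a triple bond between C5 and C7, with a hydrogen on C7. Here is the trifluoromethyl reaction as drawn: `CCC/[C:6](C)=[S+:4]/[O-:8].FC(F)(F)[C:5]#[CH:7]>>CCC[C@@:6]1(C)[S:4][O:8][CH:7]=[C:5]1C(F)(F)F`. C6-C5 forms and O8-C7 forms, closing a ring through C6, S4, O8, C7 and C5. The methoxy member uses `[CH:7]#[C:5]OC` in place of `[CH:7]#[C:5]C(F)(F)F`. The changed group stands on C5, directly on an atom that gains a new bond. C7, the other end of the triple bond, sits next to it.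

Two questions are open. How high is the barrier in each member? And what charges sit on the reacting atoms at the transition state?

Start with the energies. Here the level is ωB97M-V/def2-TZVP//B3LYP-D3(BJ)/def2-SVP in the gas phase, energies are told in electronic energy and a barrier is measured from the separated molecules, save where something else is named. For this pair, going from the trifluoromethyl member to the methoxy member raises the barrier in electronic energy above the separated molecules at ωB97M-V/def2-TZVP//B3LYP-D3(BJ)/def2-SVP in the gas phase by 4.6 kcal/mol, from 19.5 kcal/mol to 24.1 kcal/mol.

Now to the transition state of each member, where the reacting atoms form a ring of five atoms. The bond orders are of Wiberg's kind, in the IAO basis and the charges are IAO charges, at B3LYP-D3(BJ)/def2-SVP. The two members are about the same in the mean share of their change in bond order that the two forming bonds have made and the synchronicity, all at the transition state, and the transition state is early in both members.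

Look next at the atom that bears the changed group, one end of the new bond C6-C5. There, the charge on C5 at the transition state of the methoxy member, 0.09 e, is more positive than that at the transition state of the trifluoromethyl member, -0.19 e. At the other new bond, O8-C7, take the oxygen: the charge on O8 at the transition state of the methoxy member, -0.70 e, is more negative than that at the transition state of the trifluoromethyl member, -0.67 e.

Where does each step end? Going on to the products, the reaction energy in electronic energy between the separate, relaxed molecules of the two sides at ωB97M-V/def2-TZVP//B3LYP-D3(BJ)/def2-SVP in the gas phase for the methoxy member, -53.3 kcal/mol, is higher than that for the trifluoromethyl member, -56.1 kcal/mol. For a second view of the two barriers, the barrier in electronic energy above the separated molecules at B3LYP-D3(BJ)/def2-SVP in the gas phase for the trifluoromethyl member, 9.0 kcal/mol, is lower than that for the methoxy member, 14.0 kcal/mol.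

Back on the reacting atoms, that leaves C7, the partner of O8 in the new bond: the charge on C7 at the transition state of the trifluoromethyl member, -0.06 e, is more positive than that at the transition state of the methoxy member, -0.24 e. Does the charge on C7 at the transition state go along with the barrier?

In this pair the lower barrier in electronic energy above the separated molecules at ωB97M-V/def2-TZVP//B3LYP-D3(BJ)/def2-SVP in the gas phase goes with the less negative charge on C7 at the transition state.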